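The two reactants are `C=C(N)O` and `CCCN`. In the labelled drawing `N[C:9](O)=[CH2:4]`, C9 bears an amino group and a hydroxyl group and is doubly bonded to C4, a terminal methylene carbon. In `C[CH2:8][CH2:7]N`, C7 bears the amino group and the hydrogen H7. Its neighbour C8 bears a methyl group and the hydrogen H8. The products are `C/[CH:8]=[CH:7]\N` and `[CH3:4][CH:9](N)O`. Comparing the two sides gives the bonds that change. C9-H7 forms and C4-H8 forms. H7-C7 breaks and H8-C8 breaks. C7-C8 rises to a double bond, and C9-C4 drops to a single bond. The six reacting atoms C8, H8, C4, C9, H7 and C7 form a ring at the transition state, so two hydrogens on adjacent carbons of the amine are handed to the two carbons of the double bond of the other reactant.

What would one expect from these structures alone? The forecaster reasoned that the substituents make the two hydrogen transfers unequal. It reasoned that the amino group on C7 should let H7 leave with electron density, in the manner of a hydride. In the forecaster's view C9 should accept such a hydrogen well, since both heteroatoms there would stabilise positive character. The forecaster thought that C4 would be the carbon suited to take H8 as a proton from C8. The forecaster concluded that the hydride-like transfer would be the more developed one at the transition state, with the bond of H8 to C4 expected to remain long. On the energy, the forecaster argued that this polarisation should reduce the barrier, while it thought that breaking two strong bonds from carbon to hydrogen at once would keep the cost large.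

The geometry of the saddle point comes next. For the four bonds to hydrogen the calculation gives 1.24 Å for C9-H7 and 1.64 Å for C4-H8 and 1.51 Å for H7-C7 and 1.23 Å for H8-C8 at the transition state. On the bond from H7 to C9: the forecast of 1.35 Å for C9-H7 is 0.11 Å longer than the calculated value and counts as a hit. On the bond from H8 to C4: the forecast of 1.55 Å for C4-H8 is 0.09 Å shorter than the calculated value and counts as a hit.

Lengths alone do not say how far each bond has changed, and bond orders are needed for that. A word on the scheme: bond orders are Wiberg bond orders in the IAO basis and charges are IAO charges, at B3LYP-D3(BJ)/def2-SVP on the data set's geometries. For the pair of bonds on H7 the calculation finds that C9-H7 has made 63% of its change in bond order at the transition state, and H7-C7 has made 64% of its change in bond order. For the pair on H8 it finds that C4-H8 has made 30% of its change in bond order, and H8-C8 has made 32% of its change in bond order. On the two forming bonds: the blind forecast that C9-H7 would be further along than C4-H8 at the transition state holds: at the transition state, C4-H8 is less advanced than C9-H7. On the two breaking bonds: H7-C7 is further along than H8-C8 at the transition state. The two carbon-carbon bonds of the ring show a bond order of 1.21 for C7-C8 at the transition state and a bond order of 1.29 for C9-C4. Which ring atoms carry charge at the saddle point? On the carbons of the former double bond the calculation puts a charge of 0.22 e on C9 and a charge of -0.44 e on C4. The two hydrogens show a charge of 0.10 e on H7 and a charge of 0.14 e on H8. Over the whole ring, the four forming and breaking bonds have made 47% of their change in bond order on average, and the saddle point is central.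

How high is the barrier? For what follows, the level is B3LYP-D3/TZVP in the gas phase and the energies are given in electronic energy, unless something else is named; a barrier is counted from the separate reactants, each as the data set optimised it on its own. Bond orders and charges are ours, at B3LYP-D3(BJ)/def2-SVP on the geometries of the RGD1 data set; the energies are that set's own, at B3LYP-D3/TZVP; the set assigned the saddle point to this reaction with a trained classifier, and it reports no path followed from it at a DFT level. The calculation gives a barrier in electronic energy at B3LYP-D3/TZVP in the gas phase (above the separate reactants, each as the data set optimised it on its own) that comes to 52.0 kcal/mol. On this height: the blind forecast of 45.0 kcal/mol for the barrier in electronic energy at B3LYP-D3/TZVP in the gas phase (above the separate reactants, each as the data set optimised it on its own) lies 7.0 kcal/mol under the calculated value. Between the two sides the calculation gives a reaction energy of -2.3 kcal/mol in electronic energy at B3LYP-D3/TZVP in the gas phase (between the molecules of the two sides, each as the data set optimised it on its own). For the back reaction it gives a reverse barrier of 54.3 kcal/mol in electronic energy at B3LYP-D3/TZVP in the gas phase (above the separate products, each as the data set optimised it on its own). A second calculation, at the more reliable ωB97M-V/def2-TZVP//B3LYP-D3(BJ)/def2-SVP and with each molecule at its lowest located minimum, gives this step a forward barrier of 59.0 kcal/mol.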